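Two carbonyl carbons are bonded directly to each other in this molecule, and the nitrogen on one of them carries a hydroxyl group and one hydrogen: `NC[C:6](=O)[C:7](=[O:1])[NH:8]O>>[O+:1]#[C-:7].NC[C:6](=O)[NH:8]O`. A class means here the same pattern of bonds that form, break or change their order, between the same elements; its members are steps of two public data sets, computed anew.

Reading the reactant from the left, a free amino group stands on a methylene carbon, and that methylene is bonded to C6, a ketone carbon. C6 carries its own doubly bonded oxygen and is bonded to C7 on its other side. C7 bears O1 as its carbonyl oxygen and is joined to N8. N8 holds one hydrogen and the hydroxyl group, so this end of the molecule is a hydroxamic acid with a ketone right next to its carbonyl group. The amino group, the methylene carbon, the oxygen on C6 and the hydroxyl group on N8 are all spectators in the drawing: none of their bonds appears among those that change.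

Two bonds break in this step: C6-C7 breaks and N8-C7 breaks. One bond forms: N8-C6 forms, joining the nitrogen to the ketone carbon. At the saddle point C6, C7 and N8 make up a three-membered ring, and C7-O1 lies outside that ring. The step gives two molecules. One is carbon monoxide, in which C7 bears a formal negative charge and O1 a formal positive charge, with a triple bond between them. The other is a hydroxamic acid in which C6 now bears N8 in place of C7, and the aminomethyl group stands on its carbonyl carbon.

Electronic energies in the gas phase, barriers from the minimum at the reactant end of the path; both levels on geometries from B3LYP-D3(BJ)/def2-SVP. This step's barrier is 55.4 kcal/mol at M06-2X/def2-TZVP and 54.9 kcal/mol at ωB97M-V/def2-TZVP: it moves by -0.5 kcal/mol. Of its class 58 steps are computed alike: for them that move has a median of +0.1 kcal/mol, and eight of ten lie between -0.9 kcal/mol and +0.8 kcal/mol: this step lies inside that span. A small median move, +0.1 kcal/mol: what counts on a next step of this class computed alike is the allowance, 1.0 kcal/mol around the barrier at M06-2X/def2-TZVP with the median added: it held in eight of ten or more of these steps. This step's own sum, 55.5 kcal/mol, misses its barrier at ωB97M-V/def2-TZVP by 0.6 kcal/mol: within the allowance; taken as it is, the barrier at M06-2X/def2-TZVP misses that at ωB97M-V/def2-TZVP by 0.5 kcal/mol; this step is one of the 58 steps counted.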